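Start with the ring. At the saddle point of `C[C:9](O)=[O:2].C[O:5][NH:4][CH3:3]>>C[O:5][C:9](C)(O)[OH:2].[NH:4]=[CH2:3]` the reacting atoms form a ring of six: C9, O2, H3, C3, N4 and O5. I walk round it bond by bond. On the left of the arrow, O5 is bonded to N4, and N4 to C3. C3 carries H3. C9 carries O2 through a double bond. Now the changes. O5-C9 forms. H3-O2 forms. C3-H3 breaks. N4-O5 breaks. C9-O2 drops to a single bond. C3-N4 rises to a double bond. On the right of the arrow, C9 carries three oxygens and a methyl group. C3 and N4 end up in a separate molecule.

That settles the structures. The saddle point and the minima on both sides were optimised at B3LYP-D3(BJ)/def2-SVP, and every other level is a single point on those geometries. Two questions are open. How high is this saddle point at each level? How far apart do the levels put it?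

I fix the convention now: barriers are counted from the separated molecules; unless something else is named they are given in electronic energy, in the gas phase, at B3LYP-D3(BJ)/def2-SVP. I begin with the geometry's own level, and the calculation gives a 51.0 kcal/mol barrier in electronic energy above the separated molecules at B3LYP-D3(BJ)/def2-SVP in the gas phase. I move to the single points, one level at a time. The first brings a 63.6 kcal/mol barrier in electronic energy above the separated molecules at M06-2X/def2-TZVP//B3LYP-D3(BJ)/def2-SVP in the gas phase. The second brings a 61.7 kcal/mol barrier in electronic energy above the separated molecules at ωB97M-V/def2-TZVP//B3LYP-D3(BJ)/def2-SVP in the gas phase.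

Next I turn to the two sides of the step, each molecule relaxed on its own. What separates them? I begin with a reaction energy in electronic energy between the separate, relaxed molecules of the two sides at B3LYP-D3(BJ)/def2-SVP in the gas phase that comes to -11.3 kcal/mol. Next stands a reaction energy in electronic energy between the separate, relaxed molecules of the two sides at M06-2X/def2-TZVP//B3LYP-D3(BJ)/def2-SVP in the gas phase that comes to -16.1 kcal/mol. I close this part with a reaction energy in electronic energy between the separate, relaxed molecules of the two sides at ωB97M-V/def2-TZVP//B3LYP-D3(BJ)/def2-SVP in the gas phase that comes to -14.4 kcal/mol.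

Now I return to the barrier and take the shifts, in the same order of levels. Set against B3LYP-D3(BJ)/def2-SVP, M06-2X/def2-TZVP//B3LYP-D3(BJ)/def2-SVP raises the barrier, counted from the separated molecules, by 12.6 kcal/mol, both in electronic energy in the gas phase. The remaining single point is next: set against B3LYP-D3(BJ)/def2-SVP, ωB97M-V/def2-TZVP//B3LYP-D3(BJ)/def2-SVP raises the barrier, counted from the separated molecules, by 10.7 kcal/mol, both in electronic energy in the gas phase.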